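Here is the step, and you read it from the groups on and next to its reacting atoms: `C[C:1](C)=[C:6](C)[CH2:9][CH:7]=O>>C[C:1]1(C)[C@:6](C)([CH:7]=O)[CH2:9]1`. Steps of two public data sets, computed anew, with the same pattern of forming, breaking and order-changing bonds between the same elements make up its class.

What do you see on the left? The reactant `C[C:1](C)=[C:6](C)[CH2:9][CH:7]=O` is an open-chain aldehyde with a carbon-carbon double bond in its chain. That double bond joins C1 and C6. C1 bears two methyl groups. C6 bears one methyl group and the methylene carbon C9. And what sits on C9? Two hydrogens and the aldehyde carbon C7, which holds one hydrogen and the carbonyl oxygen. One methylene carbon, C9, therefore stands between the double bond and the carbonyl group. The reactant has no ring, and all four reacting atoms are carbons: C1, C6, C7 and C9.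

Which bonds change? Two form, one breaks, and one changes its order. C9-C7 breaks, which takes the aldehyde group off the methylene carbon. C6-C7 forms, which puts that same group on the alkene carbon bearing the methyl group. C9-C1 forms, joining the methylene carbon to the carbon with the two methyl groups. C6-C1 drops to a single bond. Where do you find the carbon-oxygen double bond on the right? It stands on C7, as drawn on the left.

What is new in the product `C[C:1]1(C)[CH2:9][C@@:6]1(C)[CH:7]=O`? It is a cyclopropane, with a three-membered ring of C1, C6 and C9, and C6 now bears the aldehyde group beside its methyl group, as a stereocentre as drawn. At the saddle point the reacting atoms form a ring of four atoms.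

On geometries from B3LYP-D3(BJ)/def2-SVP throughout: electronic energies in the gas phase, with barriers from the minimum at the reactant end of the path. At M06-2X/def2-TZVP this step's barrier is 71.3 kcal/mol, at ωB97M-V/def2-TZVP 72.8 kcal/mol: a move by +1.5 kcal/mol. Eight of ten of the 256 steps of its class computed alike show a move between -0.4 kcal/mol and +2.1 kcal/mol, with a median of +0.8 kcal/mol: this step lies inside that span. A next step of this class computed alike: its barrier at M06-2X/def2-TZVP plus the class's median, give or take 1.3 kcal/mol, is what to expect at ωB97M-V/def2-TZVP: it held in eight of ten or more of these steps. For this step the sum is 72.1 kcal/mol and the barrier at ωB97M-V/def2-TZVP 72.8 kcal/mol: 0.7 kcal/mol apart, within the allowance; taken as it is, the barrier at M06-2X/def2-TZVP misses that at ωB97M-V/def2-TZVP by 1.5 kcal/mol; this step is itself among the 256 steps counted.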